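`[H]/N=[CH:6]\[O:1][CH:3](C)N`

What barrier does this breakdown of one molecule have, and what is to be allowed for on a next step of its kind? On C3 sit a methyl group, an amino group and the hydrogen H3, and O1 links C3 to C6, the carbon of an imine group that also bears a hydrogen of its own. The step is `[H]/N=[CH:6]\[O:1][CH:3](C)N>>C[C:3](N)=[O:1].N=[CH2:6]`. This step is classed by the bonds that change in it: a carbon-hydrogen bond forms, a carbon-hydrogen bond breaks, a carbon-oxygen bond breaks and a carbon-oxygen single bond becomes a double bond; the other members are steps that start from one molecule, taken from two public data sets and computed anew, that share this pattern. The class takes in which changing bonds share an atom and leaves out all else in a structure; in size the members go up to 9 non-hydrogen atoms. The reactant is an open chain in which O1 is the one link between the two carbons; the imine nitrogen on C6 carries a hydrogen, and the amino nitrogen on C3 carries two. No atom bears a formal charge. H3 changes carbon: C3-H3 breaks and C6-H3 forms, a new bond. C6-O1 breaks. C3-O1 rises to a double bond. At the saddle point C3, O1, C6 and H3 form a ring of four atoms. The new carbonyl group makes one product acetamide, `C[C:3](N)=[O:1]`, in which C3 bears the methyl group, the amino group and O1; the other product is methanimine, `[CH2:6]=N`, in which C6 bears two hydrogens beside its imine nitrogen. Barriers from the minimum at the reactant end of the path, in electronic energy, in the gas phase, on geometries optimised at B3LYP-D3(BJ)/def2-SVP. Between B3LYP-D3(BJ)/def2-SVP and ωB97M-V/def2-TZVP this step's barrier moves by +4.4 kcal/mol: from 64.3 kcal/mol to 68.7 kcal/mol. The class's own record, 64 steps computed alike: a median move of +2.5 kcal/mol, eight of ten from +1.3 kcal/mol to +4.9 kcal/mol: this step lies inside that span. The barrier at B3LYP-D3(BJ)/def2-SVP with the class's median added came within 2.4 kcal/mol of the barrier at ωB97M-V/def2-TZVP in eight of ten or more of these steps: allow for as much on a next step of the class. If nothing is added, this step's barrier at B3LYP-D3(BJ)/def2-SVP is 4.4 kcal/mol off the one at ωB97M-V/def2-TZVP; with the median added the sum reads 66.8 kcal/mol and misses by 1.9 kcal/mol: within the allowance. This step belongs to the 64 steps counted.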